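In the reaction as drawn, `Br[C:5](=[CH2:3])[N-:4][N+:7]#[C:8]c1ccccc1>>Br[C:5]1=[N:4][N:7]=[C:8](c2ccccc2)[CH2:3]1`, a bromine atom sits on C5, a phenyl group on C8, and two hydrogens on C3. The step drawn here, read from left to right, is a 1,5-electrocyclisation of an N-vinyl nitrile imine. The reactant is an open chain: C3 is a methylene end, double-bonded to C5; C5 is joined to N4, which bears a formal negative charge; N4 is joined to N7, which bears a formal positive charge; and N7 is triple-bonded to C8. The product is an uncharged five-membered ring of C5, N4, N7, C8 and C3, its two nitrogens adjacent and its remaining three ring atoms carbon. The new bond is C8-C3, which joins the two ends of the chain. C5-C3 drops to a single bond, which leaves C3 as a ring methylene between C5 and C8. N4-C5 rises to a double bond. C8-N7, a triple bond in the reactant, is a double bond in the product. The drawing shows no bond broken outright; what is gone is the pair of formal charges on N4 and N7. The comparison is of electronic energies in the gas phase; reaction energies are differences between the reactant and the product, each at its lowest located minimum; one set of geometries, optimised at B3LYP-D3(BJ)/def2-SVP, serves both levels. From B3LYP/def2-SVP to B3LYP-D3(BJ)/def2-SVP this step's reaction energy goes from -34.8 kcal/mol to -36.3 kcal/mol, a shift of -1.5 kcal/mol. Among the 133 steps counted for this class, the shift has a median of -1.5 kcal/mol, eight of ten from -2.1 kcal/mol to -0.7 kcal/mol; this step, one of those counted, lies inside that span. On a further step of the class, take 1.5 kcal/mol off the value at B3LYP/def2-SVP, and the result estimates its reaction energy at B3LYP-D3(BJ)/def2-SVP, allowing 0.8 kcal/mol, as far as that span reaches from the median; what the margin covers is the shift's spread among the counted steps, not the error of either level. Worked on this step, -34.8 kcal/mol less 1.5 kcal/mol makes -36.3 kcal/mol: the value at B3LYP-D3(BJ)/def2-SVP, to the tenth. With the geometries unchanged, a better level, ωB97M-V/def2-TZVP, gives this step a reaction energy of -48.9 kcal/mol.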